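`COc1cn(C)[c:3]([N:4]=[N+:7]=[N-:6])[n:8]1>>COc1cn(C)[c:3]2[n:4][n:7][n:6][n:8]12`

`Cn1cc(OC(F)(F)F)[n:8][c:3]1[N:4]=[N+:7]=[N-:6]>>Cn1cc(OC(F)(F)F)[n:8]2[c:3]1[n:4][n:7][n:6]2`

The two reactions drawn here belong to one class: read from left to right, each is an azide-tetrazole ring closure.

Both reactions start from one core: a five-membered imidazole ring with a methyl group on one ring nitrogen and an azide chain on the neighbouring ring carbon, C3. In the methoxy member and the trifluoromethoxy member alike, the chain runs from C3 through N4 and N7 to N6, with a formal positive charge on N7 and a formal negative charge on N6. C3 also has the other ring nitrogen, N8, as a neighbour, and N8 carries no group. The ring closure joins the end of the chain to that nitrogen: N8-N6 forms as the one new bond, and no bond breaks as drawn. C3-N4 gains double-bond character. The one group that changes from member to member sits on the ring carbon bonded to N8 and away from C3: a methoxy group in the methoxy member, a trifluoromethoxy group in the trifluoromethoxy member. That carbon is next to the reacting atom N8, and its own bonds stay as drawn. Each product has two fused five-membered rings, the imidazole ring and a new tetrazole ring, which share C3 and N8.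

Which barrier is the lower is said only for gaps over 1.0 kcal/mol; all barriers here come from one level, B3LYP-D3(BJ)/def2-SVP, in the gas phase; one set of geometries, from B3LYP-D3(BJ)/def2-SVP, serves both kinds of energy, and the harmonic frequencies come from there too; for either member a barrier is the height above the reactant at its lowest located minimum; a free energy here means 298.15 K and an ideal gas at 1 atm for every molecule.

The methoxy member comes to a barrier of 27.6 kcal/mol in electronic energy, the trifluoromethoxy member to one of 28.9 kcal/mol; between the two lies a gap of 1.3 kcal/mol, the methoxy member being the lower.

The methoxy member's barrier stands at 27.7 kcal/mol and the trifluoromethoxy member's at 29.3 kcal/mol in free energy; between the two lies a gap of 1.6 kcal/mol, the methoxy member being the lower.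

The methoxy member's barrier moves by +0.1 kcal/mol from electronic energy to free energy, the trifluoromethoxy member's by +0.4 kcal/mol: the gap (the trifluoromethoxy member's barrier less the methoxy member's) goes from +1.3 kcal/mol to +1.6 kcal/mol and so moves by 0.3 kcal/mol.

Taking the counted pairs of the class together, 424 pairs of 368 reactions, a single barrier moves by a median of 0.3 kcal/mol, the gap of a pair by a median of 0.1 kcal/mol, signs left aside; eight of ten gaps stay within 0.3 kcal/mol; 82 of the pairs have a gap that is called in electronic energy: in free energy the order is kept in 79 of these, turned round in none and too close to call in 3; this pair is among those counted.

Where a further pair of the class comes in, take the gap in electronic energy as the estimate of the gap in free energy, usually to within 0.3 kcal/mol; the barriers themselves move at least twice as far: 0.3 kcal/mol in the median against 0.1 kcal/mol; none of these numbers says how accurate the harmonic treatment is.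

The gap of this pair moves by 0.3 kcal/mol, which lies within the 0.3 kcal/mol that covers eight cases of ten; the methoxy member has the lower barrier in electronic energy and in free energy alike: the order holds.

How often such an estimate holds was counted on some computed cases of the class; for further cases it may hold less often.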